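`O=[S@@:7]1[CH2:6][CH:1]=[CH:3][CH2:4][O:2]1>>O=[S:7]=[O:2].[CH2:6]=[CH:1][CH:3]=[CH2:4]`

`CO[C:1]1=[CH:3][CH2:4][O:2][S@@:7](=O)[CH2:6]1>>CO[C:1]([CH:3]=[CH2:4])=[CH2:6].O=[S:7]=[O:2]`

The two reactions drawn here belong to one class: read from left to right, each is a retro-hetero-Diels-Alder loss of sulfur dioxide from a sultine to a diene.

Both the hydrogen member and the methoxy member start from the same six-membered ring: S7, O2, C4, C3, C1 and C6 in turn, closed by the bond from C6 back to S7. Sulfur carries a second oxygen outside the ring, and C1 and C3 share the ring's one double bond. In both members C6-S7 breaks and C4-O2 breaks, and no new bond joins two separate atoms. C6-C1 rises to a double bond, C3-C4 rises to a double bond, O2-S7 rises to a double bond, and C1-C3 drops to a single bond. The one group that differs stands on C1: a hydrogen in the hydrogen member, a methoxy group in the methoxy member. C1 keeps both its ring neighbours; it sits next to C6, which loses its bond to sulfur, and two bonds from C4, which loses its bond to oxygen. Both members give sulfur dioxide. The hydrogen member also gives butadiene, and the methoxy member gives a butadiene with the methoxy group on the inner carbon C1.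

Both members' barriers are counted from the reactant at its lowest located minimum; the level B3LYP-D3(BJ)/def2-SVP and the gas phase apply to every barrier here; a gap is called only where it is larger than 1.0 kcal/mol; both kinds of energy are computed on one set of geometries, optimised at B3LYP-D3(BJ)/def2-SVP, with the harmonic frequencies from there; 298.15 K and 1 atm, ideal gas, are the conditions of the free energies. The members are compared by their exo transition states, and the endo ones are left out.

In electronic energy the calculation gives 21.2 kcal/mol for the hydrogen member and 19.8 kcal/mol for the methoxy member: the two lie 1.4 kcal/mol apart, and the methoxy member has the lower barrier.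

In free energy the barrier is 19.2 kcal/mol for the hydrogen member and 17.8 kcal/mol for the methoxy member: the two lie 1.4 kcal/mol apart, and the methoxy member has the lower barrier.

With the change of the kind of energy the hydrogen member's barrier moves by -2.0 kcal/mol and the methoxy member's by -2.0 kcal/mol; the gap, the methoxy member's barrier less the hydrogen member's, stays at -1.4 kcal/mol: unchanged to the tenth.

With 240 pairs of 221 reactions of this class counted, the median size of a barrier's move is 2.0 kcal/mol, that of a gap's move 0.3 kcal/mol; 0.6 kcal/mol or less is the move of eight gaps in ten; where the gap is called in electronic energy, in 117 pairs, the order holds in free energy in 109, turns in none and is too close to call in 8; this pair is one of those counted.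

Should a further pair of this class come up, the gap in electronic energy stands for the gap in free energy, give or take 0.6 kcal/mol in eight cases of ten; the barriers themselves move at least twice as far: 2.0 kcal/mol in the median against 0.3 kcal/mol; none of these numbers says how accurate the harmonic treatment is.

The gap of this pair moves by 0.0 kcal/mol, which lies within the 0.6 kcal/mol that covers eight cases of ten; the order of the two holds, with the methoxy member the lower in electronic energy as in free energy.

How often such an estimate holds was counted on some computed cases of the class; for further cases it may hold less often.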